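Two bonds have to be made in `N/[N:5]=[CH:3]\N.C=[CH:1][NH:8]N>>C=[CH:1][N:5](N)[C@@H:3](N)[NH:8]N`, N8-C3 and C1-N5, and one has to be broken, N8-C1.

A class means here the same pattern of bonds that form, break or change their order, between the same elements; its members are steps of two public data sets, computed anew.

Take the two molecules one at a time. In `N/[N:5]=[CH:3]\N` the central carbon, C3, carries a hydrogen and an amino group and has a double bond to N5. N5 carries a second amino group and no hydrogen. The partner, `C=[CH:1][NH:8]N`, is a vinyl hydrazine: N8 carries one hydrogen, an amino group and the vinyl group, which is attached through C1. C1 carries one hydrogen and a double bond to a methylene end. No atom in either molecule has a formal charge.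

Now the changes, all in the same step. N8-C1 breaks, so the vinyl group leaves N8, and C1-N5 forms, so that group ends up on the other molecule's nitrogen. N8-C3 forms, and C3-N5 drops to a single bond. At the saddle point the reacting atoms N8, C3, N5 and C1 form a ring of four atoms. The vinyl double bond stays as drawn, and so do the two nitrogen-nitrogen bonds, one from each molecule. Every hydrogen stays on the atom that carried it.

In `C=[CH:1][N:5](N)[C@@H:3](N)[NH:8]N` the new links are N8-C3 and C1-N5. N5 now bears the vinyl group, its amino group and C3. N8 bears its hydrogen, its amino group and C3. C3 bears a hydrogen, an amino group, N5 and N8, four different neighbours, and is drawn as a stereocentre of one configuration.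

Barriers from the separated molecules, in electronic energy, in the gas phase, on geometries optimised at B3LYP-D3(BJ)/def2-SVP.

-2.0 kcal/mol: by so much this step's barrier moves from M06-2X/def2-TZVP, 57.1 kcal/mol, to ωB97M-V/def2-TZVP, 55.1 kcal/mol.

The class's own record, 106 steps computed alike: a median move of -0.8 kcal/mol, eight of ten from -1.7 kcal/mol to 0.0 kcal/mol: this step lies under the lower end of that span.

In eight of ten or more of these steps the class's median, added to the barrier at M06-2X/def2-TZVP, gave the barrier at ωB97M-V/def2-TZVP to within 0.9 kcal/mol: on a next step of the class computed alike allow for that much.

On this step itself 57.1 kcal/mol with the median added gives 56.3 kcal/mol, 1.2 kcal/mol from the 55.1 kcal/mol at ωB97M-V/def2-TZVP: outside that allowance; with nothing added the two barriers lie 2.0 kcal/mol apart; this step is one of the 106 steps counted.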